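`COC(=O)c1ccc([C:3]2=[C:5](F)[C:7](=[O:9])[C:6](=[O:2])[O:1]2)cc1>>COC(=O)c1ccc([C:3]([C:5](F)=[C:7]=[O:9])=[O:1])cc1.[C-:6]#[O+:2]`

`CC[C:3]1=[C:5](F)[C:7](=[O:9])[C:6](=[O:2])[O:1]1>>CC[C:3]([C:5](F)=[C:7]=[O:9])=[O:1].[C-:6]#[O+:2]`

The two reactions shown share their class: either one, taken from left to right as drawn, is a loss of carbon monoxide from a furan-2,3-dione to an alpha-oxoketene.

Both reactions have the same five-membered ring on the left-hand side, with one ring oxygen, two neighbouring carbonyl groups and a fluorine on the ring's carbon-carbon double bond. On the right-hand side each has two molecules: carbon monoxide, and an open chain in which a ketone carbon and a ketene carbon flank the carbon bearing the fluorine. Two ring bonds break: O1-C6 and C6-C7. C6, with O2 on it, stands alone on the right-hand side as carbon monoxide, its C6-O2 bond drawn triple in place of double. O1 is left bonded to C3 alone, and O1-C3 rises to a double bond, the ketone of the chain. C5-C3 drops to a single bond. C7-C5 rises to a double bond, and C7 is the ketene carbon.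

The one group that is changed stands on C3: a 4-(methoxycarbonyl)phenyl group in the 4-(methoxycarbonyl)phenyl member, an ethyl group in the ethyl member. On the left-hand side C3 is the ring carbon bonded to O1 and C5; on the right-hand side it is the ketone carbon of the chain. The group therefore sits, on both sides, directly on an atom whose bonds change, and the two bonds that break are further off.

For both members the reaction energy is taken between the separate, relaxed molecules of the two sides, right-hand side less left-hand side; only the kind of energy changes; level and medium stay B3LYP-D3(BJ)/def2-SVP and the gas phase; structures are not part of the comparison: reactants and products are those of B3LYP-D3(BJ)/def2-SVP, and so are the harmonic frequencies; lower means more negative or less positive, and a lower member is named only where the two differ by more than 1.0 kcal/mol; in the free energies the temperature is 298.15 K and each molecule is an ideal gas at 1 atm; two product molecules have more free motion than the one reactant had, and only the free energy counts that gain of entropy.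

In electronic energy the reaction energy of the 4-(methoxycarbonyl)phenyl member is 31.4 kcal/mol and that of the ethyl member 27.9 kcal/mol; the two differ by 3.5 kcal/mol, with the ethyl member the lower.

The 4-(methoxycarbonyl)phenyl member has a reaction energy of 15.1 kcal/mol in free energy, the ethyl member one of 11.9 kcal/mol; the ethyl member's reaction energy is the lower of the two, by 3.2 kcal/mol.

Run the ethyl member's reaction forwards and the 4-(methoxycarbonyl)phenyl member's backwards, on paper: the energy of that exchange is the ethyl member's reaction energy less the 4-(methoxycarbonyl)phenyl member's.

Between electronic energy and free energy the shifts in reaction energy are -16.3 kcal/mol for the 4-(methoxycarbonyl)phenyl member, -16.0 kcal/mol for the ethyl member; the difference was -3.5 kcal/mol and becomes -3.2 kcal/mol: a change of 0.3 kcal/mol.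

For 341 pairs from 235 reactions of the class, one reaction energy shifts by 15.7 kcal/mol and a pair's difference by 0.3 kcal/mol (median sizes); in eight pairs out of ten the difference changes by 0.6 kcal/mol at most; of 196 pairs with a lower member in electronic energy, that member is still the lower in free energy in 188, the other one in none, and the call is too close in 8; that count includes this pair.

Looking ahead to the next pair of this class, the difference in electronic energy is kept as the estimate in free energy, with 0.6 kcal/mol either way covering eight cases out of ten; the lower member stays the lower in 188 of 196 pairs that can be ranked; for a single reaction energy the median shift is 15.7 kcal/mol, two times the difference's 0.3 kcal/mol or more; agreement between the two settings is counted; the accuracy of the harmonic treatment is a separate matter.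

Held against that rule, this pair's difference changes by 0.3 kcal/mol, within the rule's 0.6 kcal/mol; the ethyl member stays the lower member, in electronic energy and in free energy.

How often such an estimate holds was counted on some computed cases of the class; for further cases it may hold less often.

With the geometries unchanged, a better level, ωB97M-V/def2-TZVP, gives electronic reaction energies of +23.4 kcal/mol for the 4-(methoxycarbonyl)phenyl member and +21.1 kcal/mol for the ethyl member.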